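`O=[N+]([O-])c1cccc([N:8]=[N+:5]=[N-:2])c1.C[C:3]#[CH:1]>>C[c:3]1[n:8](-c2cccc([N+](=O)[O-])c2)[n:5][n:2][cH:1]1`

`COc1ccc([N:8]=[N+:5]=[N-:2])cc1.C[C:3]#[CH:1]>>COc1ccc(-[n:8]2[n:5][n:2][cH:1][c:3]2C)cc1`

One class holds both reactions shown: taken from left to right as drawn, either one is a 1,3-dipolar cycloaddition of an azide to an alkyne.

One aryl group on N8 is the single change between the two structures: a 3-nitrophenyl group in the 3-nitrophenyl member, a 4-methoxyphenyl group in the 4-methoxyphenyl member. On the left-hand side of each reaction stand two molecules: the aryl azide with its chain N8, N5, N2, and propyne, with its triple bond between C3 and C1 and its methyl group on C3. On the right-hand side stands one molecule, a triazole, whose five-membered ring runs N8, N5, N2, C1, C3 and back to N8. Two bonds are new on the right-hand side in both members, N8-C3 and N2-C1. The triple bond C3-C1 is gone, and C3-C1 stands as a ring bond. N8-N5 and N5-N2, drawn as double bonds in the azide chain, are gone as such and stand as ring bonds too. The aryl group is bonded to N8 on both sides, directly on an atom whose bonds change: at the end of the azide chain on the left-hand side, and on a ring nitrogen next to C3 on the right-hand side. The nitro group stands further off, meta to the aryl carbon bonded to N8; the methoxy group stands further off as well, para to that carbon.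

Right-hand side less left-hand side, taken between the separate, relaxed molecules of the two sides: that is either member's reaction energy; two reaction energies within 1.0 kcal/mol of each other are too close to call; otherwise the more negative one is named as the lower; the same structures, those optimised in the gas phase, are used in both media; the four reaction energies are electronic energies, computed at B3LYP-D3(BJ)/def2-SVP. In the gas phase the 3-nitrophenyl member shows a reaction energy of -69.9 kcal/mol, the 4-methoxyphenyl member one of -70.2 kcal/mol: too close to call, the difference being 0.3 kcal/mol. Taken in a conductor-like polarizable continuum model of acetonitrile, the reaction energy is -70.9 kcal/mol in the 3-nitrophenyl member's case and -72.4 kcal/mol in the 4-methoxyphenyl member's; the two differ by 1.5 kcal/mol, with the 4-methoxyphenyl member the lower. On paper, the 4-methoxyphenyl member's reaction forwards and the 3-nitrophenyl member's backwards add up to an exchange, whose energy is the 4-methoxyphenyl member's reaction energy less the 3-nitrophenyl member's. Putting the conductor-like model of acetonitrile in place of the gas phase shifts the 3-nitrophenyl member's reaction energy by -1.0 kcal/mol and the 4-methoxyphenyl member's by -2.2 kcal/mol; the difference between the two changes by 1.2 kcal/mol, from -0.3 kcal/mol to -1.5 kcal/mol. In this class, where 420 pairs of 327 reactions are counted, a reaction energy shifts by 1.2 kcal/mol in the median, a difference by 0.4 kcal/mol (sizes only); eight in ten differences change by 1.0 kcal/mol at most; a lower member can be named in the gas phase in 264 pairs: in the conductor-like model of acetonitrile the same member is lower in 215, the other in 1, and the call is too close in 48; this pair is one of the pairs counted for the class. In the case of one more pair from this class, take the difference as it stands in the gas phase and use that value in the conductor-like model of acetonitrile: eight pairs out of ten stay within 1.0 kcal/mol; the ranking is kept in 215 of 264 ranked pairs; one reaction energy alone shifts by 1.2 kcal/mol in the median, at least double the 0.4 kcal/mol of a difference; the 1.0 kcal/mol reflects how the differences scatter, not how accurate the continuum model is. In this pair the difference changes by 1.2 kcal/mol, outside the rule's 1.0 kcal/mol; no ranking can be given in the gas phase; in the conductor-like model of acetonitrile the 4-methoxyphenyl member is the lower.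

How often such an estimate holds was counted on some computed cases of the class; for further cases it may hold less often.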